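`C[C:8](C#N)=[N+:5]=[N-:9].N#C[C:6]#[CH:2]`

Every member of this series is a diazo compound with a methyl group and one further group on C8, the carbon at the end of the diazo unit, and each meets the same alkyne, `[CH:2]#[C:6]C#N`. In that alkyne C2 carries hydrogen, while C6 carries a cyano group. Substituents stand beside the reacting atoms at two places: the varied group sits directly on C8, and the fixed cyano group sits directly on C6. N5 and N9 carry no substituent. The cyano member shows the reaction common to all four: `C[C:8](C#N)=[N+:5]=[N-:9].N#C[C:6]#[CH:2]>>C[C@@:8]1(C#N)[N:5]=[N:9][C:6](C#N)=[CH:2]1`. C8 bonds to C2 and N9 bonds to C6, so two bonds form and a ring of five atoms closes through C8, N5, N9, C6 and C2. C8-N5 drops to a single bond. The triple bond between C2 and C6 ends as a double bond in the drawn product, and C8 ends with four singly bonded neighbours.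

The members differ only in the group on C8. The cyano member, `C[C:8](C#N)=[N+:5]=[N-:9]`, has a carbon triply bonded to nitrogen there. In the methoxycarbonyl member, `COC(=O)[C:8](C)=[N+:5]=[N-:9]`, and the acetyl member, `CC(=O)[C:8](C)=[N+:5]=[N-:9]`, the atom on C8 is a carbonyl carbon, with a methoxy group or a methyl group as its remaining neighbour. The phenyl member, `C[C:8](=[N+:5]=[N-:9])c1ccccc1`, has a ring carbon there. Three members join C8 to a carbon with a multiple bond to a heteroatom, and one joins it to a ring carbon. In every member the varied group is attached to an atom of the new ring.

From these structures one would expect the alkyne, with its cyano group, to act as the electron-poor partner in all four reactions. The barrier should then depend on how electron-rich and how easily distorted the diazo component is. The forecaster reasoned that the phenyl group would leave C8 comparatively electron-rich and soft, and it expected the phenyl member to have the lowest barrier. The forecaster argued that the other three groups would pull electron density out of the diazo system, and that this would make C8 harder to pyramidalize. Among these the ester should be the weakest acceptor because its alkoxy oxygen would feed density back into the carbonyl, and the methoxycarbonyl member should come next. The ketone would lack that internal donation, and the acetyl member should sit above the ester. The forecaster judged that the cyano group would be the strongest acceptor of the three, and it expected the highest barrier for the cyano member.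

The barriers come next. Energies are given in electronic energy at ωB97M-V/def2-TZVP//B3LYP-D3(BJ)/def2-SVP in the gas phase, unless something else is named, and a barrier is counted from the separated molecules. The blind forecast that the barriers would rise in the order the phenyl member, the methoxycarbonyl member, the acetyl member and the cyano member holds as far as the calculation tells them apart: in rising order of the barrier in electronic energy above the separated molecules at ωB97M-V/def2-TZVP//B3LYP-D3(BJ)/def2-SVP in the gas phase: the phenyl member, 9.6 kcal/mol; the acetyl member, 12.6 kcal/mol, and the methoxycarbonyl member, 13.0 kcal/mol, about the same; the cyano member, 14.3 kcal/mol. Across the members the calculation finds a range of 4.7 kcal/mol between the lowest and the highest value of the barrier in electronic energy above the separated molecules at ωB97M-V/def2-TZVP//B3LYP-D3(BJ)/def2-SVP in the gas phase in the series. Beside it stands a range of 4.5 kcal/mol between the lowest and the highest value of the barrier in electronic energy above the separated molecules at B3LYP-D3(BJ)/def2-SVP in the gas phase in the series.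

How much energy separates the ring product from the two starting molecules in each member? The calculation yields a reaction energy for the cyano member of -49.9 kcal/mol in electronic energy between the separate, relaxed molecules of the two sides at ωB97M-V/def2-TZVP//B3LYP-D3(BJ)/def2-SVP in the gas phase. Next to it stands a reaction energy for the methoxycarbonyl member of -48.7 kcal/mol in electronic energy between the separate, relaxed molecules of the two sides at ωB97M-V/def2-TZVP//B3LYP-D3(BJ)/def2-SVP in the gas phase. The acetyl ring comes with a reaction energy for the acetyl member of -49.1 kcal/mol in electronic energy between the separate, relaxed molecules of the two sides at ωB97M-V/def2-TZVP//B3LYP-D3(BJ)/def2-SVP in the gas phase. A phenyl group on C8 gives a reaction energy for the phenyl member of -53.6 kcal/mol in electronic energy between the separate, relaxed molecules of the two sides at ωB97M-V/def2-TZVP//B3LYP-D3(BJ)/def2-SVP in the gas phase.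

How far have the new bonds come at the saddle point? The bond orders are of Wiberg's kind, in the IAO basis and the charges are IAO charges, at B3LYP-D3(BJ)/def2-SVP. The transition state is early in all four members. The two forming bonds have made 27% of their change in bond order on average at the transition state of the cyano member, and the two forming bonds have made 28% of their change in bond order on average at the transition state of the methoxycarbonyl member. The two forming bonds have made 28% of their change in bond order on average at the transition state of the acetyl member, and the two forming bonds have made 26% of their change in bond order on average at the transition state of the phenyl member. Which of the two new bonds has moved on further? At the transition state of the phenyl member, C8-C2 is further along than N9-C6, and at the transition state of the methoxycarbonyl member, C8-C2 is further along than N9-C6. C8-C2 is further along than N9-C6 at the transition state of the acetyl member. How evenly the two bonds change is the next question. The optimised structures give a synchronicity of 0.73 at the transition state of the cyano member and a synchronicity of 0.70 at the transition state of the methoxycarbonyl member. Next to these stand a synchronicity of 0.71 at the transition state of the acetyl member and a synchronicity of 0.70 at the transition state of the phenyl member.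

Now the length of the new bond at C8. The optimised structures have a C8-C2 distance of 2.15 Å at the transition state of the cyano member, a C8-C2 distance of 2.11 Å at the transition state of the methoxycarbonyl member and a C8-C2 distance of 2.10 Å at the transition state of the acetyl member. The phenyl case has a C8-C2 distance of 2.14 Å at the transition state of the phenyl member. Does the C8-C2 distance go along with the barrier? Among the four members, in two of the three pairs that differ in both, the lower barrier in electronic energy above the separated molecules at ωB97M-V/def2-TZVP//B3LYP-D3(BJ)/def2-SVP in the gas phase goes with the shorter C8-C2 distance at the transition state, in the other one with the longer: the two do not go one way together; in two further pairs the barrier differs though that distance does not.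

Now the charges. In rising order of the charge on C8 at the transition state: the acetyl member, 0.00 e, and the methoxycarbonyl member, 0.00 e, and the cyano member, 0.01 e, about the same; the phenyl member, 0.04 e. At the other end of the diazo unit the calculation finds a charge of -0.01 e on N9 at the transition state of the cyano member, a charge of -0.03 e on N9 at the transition state of the methoxycarbonyl member and a charge of -0.04 e on N9 at the transition state of the acetyl member. The phenyl case carries a charge of -0.06 e on N9 at the transition state of the phenyl member. Does the charge on N9 go along with the barrier? Among the four members, in every pair that differs in both, the lower barrier in electronic energy above the separated molecules at ωB97M-V/def2-TZVP//B3LYP-D3(BJ)/def2-SVP in the gas phase goes with the more negative charge on N9 at the transition state; in two further pairs the barrier differs though that charge does not.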